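`Fc1ccc([N:6]=[N+:4]=[N-:2])cc1.C[C:8]1=[CH:9]C1>>C[C@:8]12C[C@H:9]1[N:2]=[N:4][N:6]2c1ccc(F)cc1`

`CC[N:6]=[N+:4]=[N-:2].C[C:8]1=[CH:9]C1>>CC[N:6]1[N:4]=[N:2][C@@H:9]2C[C@:8]12C`

The pair shown is made of two reactions of a single class: from left to right as drawn, a 1,3-dipolar cycloaddition of an azide to an alkene each time.

Both reactions have the same partner on the left-hand side: a three-membered carbon ring in which C8-C9 is a double bond, with a methyl group on C8 and a methylene as the third ring atom. Beside it stands an azide, a chain of the three nitrogens N6, N4 and N2, drawn with a positive charge on N4 and a negative charge on N2. The right-hand side of each reaction is one neutral molecule, in which the three-membered ring shares C8-C9 with a new five-membered ring of C8, N6, N4, N2 and C9. Two bonds form, the same in both reactions: N6-C8 and N2-C9. C8-C9 drops to a single bond, and N6-N4 drops to a single bond. The formal charges on N4 and N2 are gone. The one group that is changed stands on N6: the 4-fluorophenyl member carries a 4-fluorophenyl ring there, and the ethyl member an ethyl group. On both sides of each reaction, this group is bonded directly to N6, an atom whose bonds change. On the right-hand side, it stands next to C8 as well, through N6.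

The structures of reactants and products were optimised once, at B3LYP-D3(BJ)/def2-SVP, and their harmonic frequencies come from that level too; what is compared throughout is the reaction energy at B3LYP-D3(BJ)/def2-SVP in the gas phase; a reaction energy is, for both members, the difference between the separate, relaxed molecules of the two sides, left-hand side subtracted from right-hand side; two reaction energies within 1.0 kcal/mol of each other are too close to call; otherwise the more negative one is named as the lower; free energy is meant at 298.15 K, with each molecule as an ideal gas at 1 atm; two molecules end as one in both reactions: translation and rotation are given up for vibration, a loss of entropy that the free energy counts and the electronic energy does not.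

For the reaction energy in electronic energy the calculation returns -51.1 kcal/mol for the 4-fluorophenyl member and -52.4 kcal/mol for the ethyl member, so that the ethyl member lies 1.3 kcal/mol lower.

The reaction energies in free energy are -32.9 kcal/mol (the 4-fluorophenyl member) and -34.1 kcal/mol (the ethyl member), so that the ethyl member lies 1.2 kcal/mol lower.

The ethyl member's reaction energy less the 4-fluorophenyl member's equals the energy of an exchange on paper, in which the ethyl member's reaction runs forwards and the 4-fluorophenyl member's backwards.

The shifts from electronic energy to free energy are +18.2 kcal/mol (the 4-fluorophenyl member) and +18.3 kcal/mol (the ethyl member); the difference reads -1.3 kcal/mol in electronic energy and -1.2 kcal/mol in free energy and so changes by 0.1 kcal/mol.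

Within the class (490 counted pairs from 505 reactions), the median shift of a reaction energy is 17.6 kcal/mol in size, the median change of a difference 0.4 kcal/mol; eight in ten differences change by 0.7 kcal/mol or less; 350 pairs can be ranked in electronic energy, and in free energy the ranking is unchanged in 320, reversed in 1 and lost, as too close, in 29; that count includes this pair.

Looking ahead to the next pair of this class, the difference in free energy can be put equal to the one in electronic energy, a rule that is off by 0.7 kcal/mol or less eight times out of ten; the ranking is kept in 320 of 350 ranked pairs; the 0.4 kcal/mol of a difference compares with 17.6 kcal/mol for a reaction energy on its own: at least double; the counts compare one setting with the other and give no verdict on the harmonic treatment.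

The rule, applied to this pair, misses by 0.1 kcal/mol, within the 0.7 kcal/mol allowed; the ranking is the same both times: the ethyl member lies lower in electronic energy and in free energy.

How often such an estimate holds was counted on some computed cases of the class; for further cases it may hold less often.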